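At the reactant end of the path lie two molecules, a diazo compound and an alkyne. The change to follow is `CC(=O)[CH:9]=[N+:7]=[N-:5].CCC[C:3]#[C:1]C>>CCC[C:3]1=[C:1](C)[C@H:9](C(C)=O)[N:7]=[N:5]1`. The step drawn here, read from left to right, is a 1,3-dipolar cycloaddition of a diazo compound to an alkyne.

In the diazo compound, `CC(=O)[CH:9]=[N+:7]=[N-:5]`, C9 carries one hydrogen and a carbonyl group whose carbon also bears a methyl group. C9 is double-bonded to N7, which carries the formal positive charge, and N7 is double-bonded to the terminal N5, which carries the formal negative charge. In the alkyne, `CCC[C:3]#[C:1]C`, C1 and C3 are joined by a triple bond; C1 bears a methyl group and C3 a propyl chain.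

On the right of the arrow, C9, N7, N5, C3 and C1 make up a ring of five atoms. Two bonds form, C9-C1 and N5-C3. C9-N7 drops to a single bond, and C1-C3 is drawn triple on the left and double on the right. C9 becomes a ring carbon that keeps its hydrogen and its carbonyl group, and it is a stereocentre as drawn.

Heights and distances come from the calculation. The setting, unless another is named: electronic energy, B3LYP-D3(BJ)/def2-SVP, the gas phase, with a barrier measured from the complex of the two partners. The bond orders are of Wiberg's kind, in the IAO basis and the charges are IAO charges.

The atom pairs to watch are C9 with C1 and N5 with C3. 23% into the stretch of the path in which the bonds change, the electronic energy at B3LYP-D3(BJ)/def2-SVP in the gas phase stands at 21.7 kcal/mol above the complex of the two partners; C9-C1 is 2.40 Å long (bond order 0.18), N5-C3 is 2.30 Å long (0.20).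

Where does the transition state lie? The transition state is reached at 33% of the stretch of the path in which the bonds change. The reacting atoms form a ring of five atoms there, and the carbonyl group on C9 stands s-trans, with its oxygen on the side of its bond to C9 away from the double bond C9-N7.

How high is that saddle point? It stands at a 22.9 kcal/mol barrier above the complex of the two partners, in electronic energy at B3LYP-D3(BJ)/def2-SVP in the gas phase. Beside it stands a 25.5 kcal/mol barrier above the complex of the two partners, in electronic energy at ωB97M-V/def2-TZVP//B3LYP-D3(BJ)/def2-SVP in the gas phase.

How far have the two forming bonds come there? At the transition state the two forming bonds stand, on average, at 28% of their change in bond order; under 40% counts as early and over 60% as late, so it is early; the per cent of the stretch measures something else, the place on the way. The path runs in one stage.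

The pairs to read again are C9 with C1 and N5 with C3. 98% into the stretch of the path in which the bonds change, the electronic energy at B3LYP-D3(BJ)/def2-SVP in the gas phase stands at 26.8 kcal/mol below the complex of the two partners; C9-C1 is 1.56 Å long (bond order 0.96), N5-C3 is 1.54 Å long (1.00). The point at 98% of that stretch is not the path's end: its energy stands 12.6 kcal/mol above the minimum at the product end of the path. The path as a whole has a reaction energy of -39.4 kcal/mol between the minima at the two ends of the path, in electronic energy at B3LYP-D3(BJ)/def2-SVP in the gas phase.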